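`c1ccc(O[C@@H]2C[C@H:1]3[CH:7]=[N:3][C@@H:9]2[N:5]=[N:8]3)cc1`

A: The bonds that must break are C1-N8 and N5-C9; none forms. The reaction as drawn is `c1ccc(O[C@@H]2C[C@H:1]3[CH:7]=[N:3][C@@H:9]2[N:5]=[N:8]3)cc1>>c1ccc(O[C@@H]2C[CH:1]=[CH:7][N:3]=[CH:9]2)cc1.[N:8]#[N:5]`.

B: Spell out the skeleton of the reactant.

A: C1 and C9 are the bridgeheads. Three bridges of two atoms each join them: C7 with N3, N8 with N5, and a methylene carbon on C1 paired with the carbon on C9 that carries the phenoxy group. Each pair of bridges closes a six-membered ring.

B: Take C1-N8 and N5-C9 away and say what remains.

A: N8 and N5 leave as dinitrogen, and N8-N5 goes from a double bond to a triple bond. The other two bridges remain as a single six-membered ring. It holds N3 as its one nitrogen, and the phenoxy group stays on its carbon.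

B: Now the double bonds in that ring.

A: In the reactant, C7 and N3 share the double bond. In the ring drawn on the right, C1-C7 rises to a double bond, C9-N3 rises to a double bond, and N3-C7 drops to a single bond.

B: Give the class of the step.

A: As drawn, from left to right, this step is a retro-Diels-Alder loss of dinitrogen from the bridged adduct of an azine and an alkene or allene.

B: What do the energies and bond orders refer to?

A: Unless the sentence names something else, read every energy as electronic energy at B3LYP-D3(BJ)/def2-SVP in the gas phase and every barrier as measured from the minimum at the reactant end of the path. By bond order is meant the Wiberg bond order in the IAO basis. Along the path the bonds change in one stage.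

B: Where does the transition state lie?

A: The transition state lies at 27% of the stretch of the path in which the bonds change. At the bridgeheads C1 and C9, once 27% of the stretch of the path in which the bonds change lies behind, the electronic energy at B3LYP-D3(BJ)/def2-SVP in the gas phase has come to 7.0 kcal/mol above the minimum at the reactant end of the path; C1-N8 measures 1.86 Å (bond order 0.56), N5-C9 measures 1.78 Å (0.60).

B: How high is the barrier?

A: The calculation gives a barrier of 7.0 kcal/mol in electronic energy above the minimum at the reactant end of the path at B3LYP-D3(BJ)/def2-SVP in the gas phase. Beside it stands a barrier of 10.5 kcal/mol in electronic energy above the minimum at the reactant end of the path at ωB97M-V/def2-TZVP//B3LYP-D3(BJ)/def2-SVP in the gas phase.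

B: How far have the bond changes come at the transition state?

A: Judged by how far the bond changes have come at the transition state, 38% on average (under 40% early, over 60% late), the transition state is early; the per cent of the stretch says where it lies on the way, which is another measure.

B: What has become of C1-N8 and N5-C9 further along the path?

A: Once 99% of the stretch of the path in which the bonds change lies behind, the electronic energy at B3LYP-D3(BJ)/def2-SVP in the gas phase has come to 22.3 kcal/mol below the minimum at the reactant end of the path; C1-N8 measures 2.56 Å (bond order 0.05), N5-C9 measures 2.47 Å (0.05). From the point at 99% of that stretch the energy has 11.0 kcal/mol yet to fall to the minimum at the product end of the path. The step comes with a reaction energy that comes to -33.3 kcal/mol in electronic energy between the minima at the two ends of the path at B3LYP-D3(BJ)/def2-SVP in the gas phase.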